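Notes to self on one fragmentation step: `C[CH:8](O)[CH:4](C)[NH:5][OH:7]>>C[CH2:8]O.C/[CH:4]=[NH+:5]/[O-:7]`.

The forecaster pictured a fragmentation in which H7 would migrate from O7 to C8 while the chain came apart in the same motion.

Reading the drawing first. On the left, C8 carries a hydroxyl group, a methyl group and a hydrogen, and it is bonded to C4. C4 carries a methyl group, a hydrogen and N5. N5 carries a hydrogen and O7, and O7 ends in H7. The way from O7 to C8 runs through N5 and C4, so H7 has to reach an atom that is not its neighbour. On the right there are two fragments. In the neutral alcohol, the former H7 is bonded to C8. In the other fragment, C4 is doubly bonded to N5, N5 has a formal positive charge and O7 a formal negative one. So C8-H7 forms, C8-C4 and O7-H7 break, and C4-N5 rises to a double bond.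

Now the reasoning from the structures alone. The forecaster reasoned that breaking a carbon-carbon single bond would be expensive. It reasoned that the new C8-H7 bond and the new double bond would repay this only in part at the transition state. It thought H7 would have to cross at a bent angle, which would add to the cost. The forecaster judged that the hydroxyl group on C8 and the methyl group on C4 would each help a little, and that nothing else would assist the step. The forecaster concluded that the barrier would come from that unpaid cost. It expected the step to be clearly endothermic, since the charge-separated fragment would not be especially stabilised. So it expected a late transition state, with H7 already closer to C8 than to O7. It guessed a strongly stretched C8-C4 distance and a stretched O7-H7 distance at that point.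

Over to the calculation, energies first. For everything below, the level is ωB97M-V/def2-TZVP//B3LYP-D3(BJ)/def2-SVP in the gas phase and the energies are given in electronic energy, unless something else is named; a barrier is counted from the minimum at the reactant end of the path.

How high is the climb from `CC(O)C(C)NO`? The calculation gives a barrier in electronic energy above the minimum at the reactant end of the path at ωB97M-V/def2-TZVP//B3LYP-D3(BJ)/def2-SVP in the gas phase that comes to 61.7 kcal/mol. The blind forecast of 48.0 kcal/mol for the barrier in electronic energy above the minimum at the reactant end of the path at ωB97M-V/def2-TZVP//B3LYP-D3(BJ)/def2-SVP in the gas phase came out 13.7 kcal/mol too low.

Next comes a reaction energy in electronic energy between the minima at the two ends of the path at ωB97M-V/def2-TZVP//B3LYP-D3(BJ)/def2-SVP in the gas phase that comes to 15.1 kcal/mol.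

On to geometry, with the carbon-carbon bond up front. The optimised structures have C8-C4 at 1.54 Å at the reactant end of the path and C8-C4 at 2.35 Å at the transition state. The forecast of 2.20 Å for C8-C4 came out 0.15 Å too short, which counts as a hit.

Now the oxygen side of the migrating hydrogen, where the structures show O7-H7 at 0.97 Å at the reactant end of the path and O7-H7 at 1.14 Å at the transition state. The forecast of 1.35 Å for O7-H7 came out 0.21 Å too long.

The forming bond on the carbon side comes in with C8-H7 at 1.53 Å and C8-H7 at 1.10 Å at the product end of the path. At the transition state H7 is still closer to O7, so the guess that it would already be closer to C8 does not hold.

Lengths alone leave open how far each bond has travelled, so I want bond orders as well. For those, by bond order is meant the Wiberg bond order in the IAO basis, by charge the IAO charge, at B3LYP-D3(BJ)/def2-SVP.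

Of the two breaking bonds, the calculated structure carries C8-C4 with a bond order of 0.35 at the transition state and O7-H7 with a bond order of 0.55. The bonds being built appear with C8-H7 with a bond order of 0.34 and C4-N5 with a bond order of 1.38.

Put as progress, C8-C4 stands at 64% of its change in bond order, and O7-H7 stands at 37% of its change in bond order. On the forming side, C8-H7 stands at 36% of its change in bond order. Over all three, on average the three forming and breaking bonds stand at 46% of their change in bond order. The step comes with a synchronicity of 0.80 at the transition state.

Where on the path does the saddle point stand, then? The blind forecast that the transition state would be late does not hold: this is a central transition state.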